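Bonds to make, bonds to break: we write `c1ccc([N-:4][N+:1]#[CH:3])cc1.c1ccc([N:6]=[C:8]=[S:9])cc1>>c1ccc(-[n:4]2[n:1][cH:3][s:9]/[c:8]2=[N:6]/c2ccccc2)cc1` on the board and go through it. C3-S9 forms and N4-C8 forms, and no bond breaks as drawn. S9-C8 drops to a single bond, and C3-N1 drops from a triple to a double bond. In `[CH:3]#[N+:1][N-:4]c1ccccc1`, C3 carries the hydrogen, N1 carries a formal positive charge, and N4 carries a formal negative charge and a phenyl group. In `[S:9]=[C:8]=[N:6]c1ccccc1`, C8 stands between S9 and N6, and N6 bears the other phenyl group. We join C3 to S9 and N4 to C8, and we arrive at `c1ccc(/N=c2/scnn2-c2ccccc2)cc1`, drawn with a five-membered ring. As drawn, from left to right, this step is a 1,3-dipolar cycloaddition of a nitrile imine to an isothiocyanate.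

We locate the saddle point and the minima on both sides at B3LYP-D3(BJ)/def2-SVP. At that saddle point, five of the six labelled atoms form a ring, and a bond that changes only in its computed order, C8-N6, lies outside it. Every other level here is a single point on those structures. How high is the barrier at each of them? And how far does the number differ from level to level?

We fix our terms: the setting, unless another is named: electronic energy, B3LYP-D3(BJ)/def2-SVP, the gas phase; a barrier is measured from the separated molecules. For the level that located the structures, the calculation has a 5.4 kcal/mol barrier at B3LYP-D3(BJ)/def2-SVP in the gas phase, in electronic energy, above the separated molecules. We put the first single point on those structures and get a 17.6 kcal/mol barrier at B3LYP/def2-SVP//B3LYP-D3(BJ)/def2-SVP in the gas phase, in electronic energy, above the separated molecules. Changing the basis set brings a 16.2 kcal/mol barrier at B3LYP/6-31G(d)//B3LYP-D3(BJ)/def2-SVP in the gas phase, in electronic energy, above the separated molecules. The third single point comes to a 5.3 kcal/mol barrier at PBE0-D3(BJ)/def2-SVP//B3LYP-D3(BJ)/def2-SVP in the gas phase, in electronic energy, above the separated molecules. The fourth, with a functional and a basis set of its own, delivers a 9.0 kcal/mol barrier at ωB97X-D/6-311+G(d,p)//B3LYP-D3(BJ)/def2-SVP in the gas phase, in electronic energy, above the separated molecules.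

Now we turn to the two ends of the path. What lies between the two sides of our equation? We begin with the level of the geometry, which has a -49.4 kcal/mol reaction energy at B3LYP-D3(BJ)/def2-SVP in the gas phase, in electronic energy, between the separate, relaxed molecules of the two sides. The first single point carries a -36.0 kcal/mol reaction energy at B3LYP/def2-SVP//B3LYP-D3(BJ)/def2-SVP in the gas phase, in electronic energy, between the separate, relaxed molecules of the two sides. Its partner in the basis set carries a -37.3 kcal/mol reaction energy at B3LYP/6-31G(d)//B3LYP-D3(BJ)/def2-SVP in the gas phase, in electronic energy, between the separate, relaxed molecules of the two sides. Next on the board we write a -57.7 kcal/mol reaction energy at PBE0-D3(BJ)/def2-SVP//B3LYP-D3(BJ)/def2-SVP in the gas phase, in electronic energy, between the separate, relaxed molecules of the two sides. The fourth entry is a -55.3 kcal/mol reaction energy at ωB97X-D/6-311+G(d,p)//B3LYP-D3(BJ)/def2-SVP in the gas phase, in electronic energy, between the separate, relaxed molecules of the two sides.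

Back at the saddle point, we set each single point against the level of the geometry, in the order we used for the barriers. We start with the first of them: in electronic energy in the gas phase, the change from B3LYP-D3(BJ)/def2-SVP to B3LYP/def2-SVP//B3LYP-D3(BJ)/def2-SVP raises the barrier, counted from the separated molecules, by 12.2 kcal/mol. We move along one entry, and in electronic energy in the gas phase, the change from B3LYP-D3(BJ)/def2-SVP to B3LYP/6-31G(d)//B3LYP-D3(BJ)/def2-SVP raises the barrier, counted from the separated molecules, by 10.8 kcal/mol. On the third line of our column, in electronic energy in the gas phase, the change from B3LYP-D3(BJ)/def2-SVP to PBE0-D3(BJ)/def2-SVP//B3LYP-D3(BJ)/def2-SVP moves the barrier, counted from the separated molecules, by 0.1 kcal/mol, which counts as about the same. That leaves the fourth, where in electronic energy in the gas phase, the change from B3LYP-D3(BJ)/def2-SVP to ωB97X-D/6-311+G(d,p)//B3LYP-D3(BJ)/def2-SVP raises the barrier, counted from the separated molecules, by 3.6 kcal/mol.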